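As drawn in `CO[C:2]1=[C:1](C=O)[CH2:7][S:5](=O)(=O)[CH2:8]1>>CO[C:2]([C:1](C=O)=[CH2:7])=[CH2:8].O=[S:5]=O`, the reactant carries a methoxy group on C2 and a formyl group on C1, the two carbons joined by the double bond of the ring. Neither of these carbons bears a hydrogen. Each has a methylene neighbour in the ring: C7 is attached to C1, and C8 is attached to C2. C7 and C8 are both bonded to S5, which bears two oxygens as a sulfone. The reactant is a single five-membered ring of four carbons and one sulfur, and the formyl and methoxy groups stand outside it as its only substituents. One molecule goes to two. C7-S5 and C8-S5 break in the same step, and S5 leaves with its two oxygens as sulfur dioxide. C7-C1 rises to a double bond and C2-C8 rises to a double bond, while C1-C2 drops to a single bond. The ring is gone, the organic product is an open-chain diene, and C7 and C8 are now its two methylene ends.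

The numbers of 34 reactions of our own computing, each, as drawn, a cheletropic loss of sulfur dioxide from a 3-sulfolene to a diene, stand together on a card (a summary in numbers, counted over reactions of one class) of this reaction's class; without exception they start from a 3,4-disubstituted 3-sulfolene with a chloro, methoxy, methoxycarbonyl or trifluoromethyl group on a double-bond carbon of the ring; their size: 9 to 13 non-hydrogen atoms in all. From member to member of the card the group on the other double-bond carbon changes. Measured from the minimum at the reactant end of the path, every barrier here is an electronic energy at ωB97M-V/def2-TZVP//B3LYP-D3(BJ)/def2-SVP in the gas phase. The barriers on the card centre on a median of 33.9 kcal/mol and, for eight of ten, stay between 30.8 kcal/mol and 35.3 kcal/mol. How far the median of the others carries as an estimate, the members show: left out in turn and given it, they are missed by 1.7 kcal/mol on the mean; for 68% of them it lies within two kcal/mol. The card's estimate for this reaction, made without it, comes to 34.0 kcal/mol. Calculated, this reaction's barrier is 33.6 kcal/mol. Among the card's barriers this one lies inside the span that holds eight of ten. The estimate came out 0.4 kcal/mol too high, a miss smaller than the card's mean error of 1.7 kcal/mol. For the two breaking bonds the card keeps two counts: one of the shorter and one of the longer in each reaction; at the saddle point, the card has the shorter breaking bond (C8-S5 here) between 2.07 Å and 2.23 Å in eight of ten reactions and estimates 2.20 Å; calculated: 2.17 Å; the card has the longer breaking bond (C7-S5 here) between 2.36 Å and 2.42 Å in eight of ten reactions and estimates 2.40 Å; calculated: 2.42 Å.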